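On seeing `O=c1o[cH:7][cH:5][cH:1][cH:9]1.COC(=O)[C:6](F)=[CH2:4]>>COC(=O)[C@@:6]1(F)[C@H:9]2C(=O)O[C@H:7]([CH:5]=[CH:1]2)[CH2:4]1`, the forecaster thought of the six-membered lactone ring as the four-carbon part and of the fluorinated alkene as the two-carbon part.

The step drawn here, read from left to right, is a Diels-Alder reaction of a 2-pyrone with an alkene.

Partner A is `O=c1[cH:9][cH:1][cH:5][cH:7]o1`, which bears C1, C5, C7 and C9, and partner B is `[CH2:4]=[C:6](F)C(=O)OC`, which bears C4 and C6.

Read off the drawing, C7 carries the ring oxygen and C9 sits next to the lactone carbonyl. C1 and C5 lie between them on the ring. On partner B, C6 carries both the fluorine and the ester group, and C4 is the bare methylene end. Two bonds form, C9-C6 and C7-C4, and a new ring of six carbons closes through C9, C1, C5, C7, C4 and C6. In the drawn product, C1-C5 rises to a double bond, while C9-C1, C5-C7 and C6-C4 each drop to a single bond.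

The forecaster mistakenly reasoned that the lone pair on the ring oxygen would push density onto C7, though that lone pair in fact enriches C5 and C9. It reasoned that the ester group and the fluorine would make C4 the most electrophilic site. On the mistaken premise about the ring oxygen, C7 with C4 should be the matched pairing. C7-C4 should be the forming bond with the shorter distance at the transition state, and C9-C6 should stand well back because the electronic match there was expected to be poor and C6 would carry both the ester group and the fluorine.

For the height of the climb, the forecaster assumed that the s-trans ester group would stay conjugated with the double bond and would keep the alkene activated. The forecaster reasoned that the ring would have to give up part of its delocalization, which would raise the barrier. It reasoned that the fluorine and the ester group would lower the barrier again. The forecaster concluded with one figure for the barrier and one length for each new bond, and it judged that the transition state would be early in bond formation.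

Now the calculation, beginning at the transition state with the bond between C7 and C4. The optimised structure has a C7-C4 distance of 2.02 Å at the transition state. The forecast of 2.12 Å for C7-C4 came out 0.10 Å too long, which counts as a hit.

The other new bond joins C9 to C6. Here the optimised structure has a C9-C6 distance of 2.40 Å. The forecast of 2.55 Å for C9-C6 came out 0.15 Å too long, which counts as a hit.

For comparison, the finished lactone has a C7-C4 distance of 1.54 Å at the product end of the path and a C9-C6 distance of 1.57 Å.

Distances tell only part of the story, and the bonding comes next. By bond order is meant the Wiberg bond order in the IAO basis, by charge the IAO charge, at B3LYP-D3(BJ)/def2-SVP. Around the ring of partner A, the calculation has a bond order of 1.49 for C1-C5 at the transition state, a bond order of 1.38 for C9-C1 and a bond order of 1.29 for C5-C7. The alkene of partner B has a bond order of 1.39 for C6-C4.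

The two forming bonds have a bond order of 0.48 for C7-C4 and a bond order of 0.27 for C9-C6. C7-C4 has made 49% of its change in bond order, and C9-C6 has made 29% of its change in bond order. On average the two forming bonds stand at 39% of their change in bond order. On the position of the transition state, the blind forecast that the transition state would be early holds: this is an early transition state. Along the whole route, the path has a single stage.

Now the energies. Unless the sentence names something else, read every energy as electronic energy at ωB97M-V/def2-TZVP on geometries from B3LYP-D3(BJ)/def2-SVP in the gas phase and every barrier as measured from the separated molecules.

The frontier orbitals of the two molecules come next. Partner A has the HOMO of partner A at -6.7 eV at B3LYP-D3(BJ)/def2-SVP and the LUMO of partner A at -1.9 eV at B3LYP-D3(BJ)/def2-SVP. Partner B has the HOMO of partner B at -7.7 eV at B3LYP-D3(BJ)/def2-SVP and the LUMO of partner B at -1.5 eV at B3LYP-D3(BJ)/def2-SVP. Between the two molecules, the gap from the HOMO of partner A to the LUMO of partner B at B3LYP-D3(BJ)/def2-SVP, 5.2 eV, is smaller than the gap from the HOMO of partner B to the LUMO of partner A at B3LYP-D3(BJ)/def2-SVP, 5.8 eV.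

Bending both molecules into their transition-state shapes has a price. The electronic distortion energy of partner B at B3LYP-D3(BJ)/def2-SVP in the gas phase, 13.0 kcal/mol, is smaller than that of partner A, 22.8 kcal/mol. On the other side of the ledger stands an electronic interaction energy of -22.7 kcal/mol between the two distorted partners at the transition state at B3LYP-D3(BJ)/def2-SVP in the gas phase.

For the step as a whole, the calculation has a reaction energy that comes to -30.1 kcal/mol in electronic energy between the separate, relaxed molecules of the two sides at ωB97M-V/def2-TZVP//B3LYP-D3(BJ)/def2-SVP in the gas phase.

That leaves the climb. A first figure for it is a 13.2 kcal/mol barrier in electronic energy above the separated molecules at B3LYP-D3(BJ)/def2-SVP in the gas phase. The main figure is an 18.8 kcal/mol barrier in electronic energy above the separated molecules at ωB97M-V/def2-TZVP//B3LYP-D3(BJ)/def2-SVP in the gas phase. The blind forecast of 19.0 kcal/mol for the barrier in electronic energy above the separated molecules at ωB97M-V/def2-TZVP//B3LYP-D3(BJ)/def2-SVP in the gas phase came out 0.2 kcal/mol too high, which counts as a hit.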